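In `FC(F)(F)c1cs[c:3]([N:9]=[N+:1]=[N-:2])[n:7]1` the azide chain N9, N1, N2 hangs on C3, and C3 is bonded to the ring sulfur and to the ring nitrogen N7. The trifluoromethyl group sits on the ring carbon bonded to N7. The step as drawn is `FC(F)(F)c1cs[c:3]([N:9]=[N+:1]=[N-:2])[n:7]1>>FC(F)(F)c1cs[c:3]2[n:9][n:1][n:2][n:7]12`. The step drawn here, read from left to right, is an azide-tetrazole ring closure. The bond N7-N2 forms. The product as drawn carries a second five-membered ring fused to the first.

The forecaster reasoned that the azide would have to bend for N2 to reach N7, at a cost in energy. It thought the scaffold would hold N2 and N7 close, with little penalty beyond the bending. The forecaster expected the new nitrogen-nitrogen bond to compete with the lost delocalization of the azide and the disturbance of the first ring. It argued that the trifluoromethyl group would make N7 a poorer donor toward N2. That should raise the barrier slightly and leave the closed form less favoured. The forecaster concluded that the closed form should lie above the azide.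

What a barrier means depends on what is counted, and the convention comes first. The level is ωB97M-V/def2-TZVP//B3LYP-D3(BJ)/def2-SVP in the gas phase and the energies are given in electronic energy, unless something else is named; a barrier is counted from the reactant at its lowest located minimum. For the saddle point of this step, the calculation finds a 24.0 kcal/mol barrier in electronic energy above the reactant at its lowest located minimum at ωB97M-V/def2-TZVP//B3LYP-D3(BJ)/def2-SVP in the gas phase. The blind forecast of 21.0 kcal/mol for the barrier in electronic energy above the reactant at its lowest located minimum at ωB97M-V/def2-TZVP//B3LYP-D3(BJ)/def2-SVP in the gas phase came out 3.0 kcal/mol too low.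

Zero-point energy is the next term, and with it the step has a 23.5 kcal/mol barrier in electronic energy with zero-point energy above the reactant at its lowest located minimum at ωB97M-V/def2-TZVP//B3LYP-D3(BJ)/def2-SVP in the gas phase. The enthalpy of activation is the enthalpy difference between the saddle point and the reactant: electronic energy plus zero-point and thermal energy and the pressure-volume term. On that count the step shows a 22.9 kcal/mol barrier in enthalpy above the reactant at its lowest located minimum at ωB97M-V/def2-TZVP//B3LYP-D3(BJ)/def2-SVP in the gas phase. Going from electronic energy to enthalpy at B3LYP-D3(BJ)/def2-SVP in the gas phase lowers the barrier, counted from the reactant at its lowest located minimum, by 1.1 kcal/mol. Free energy brings a 24.4 kcal/mol barrier in free energy (harmonic, 1 atm) above the reactant at its lowest located minimum at ωB97M-V/def2-TZVP//B3LYP-D3(BJ)/def2-SVP in the gas phase. The treatment of the low modes gives a 24.2 kcal/mol barrier in free energy (low modes after Grimme, 1 atm) above the reactant at its lowest located minimum at ωB97M-V/def2-TZVP//B3LYP-D3(BJ)/def2-SVP in the gas phase. A change of standard state leads to a 24.4 kcal/mol barrier in free energy (harmonic, 1 M) above the reactant at its lowest located minimum at ωB97M-V/def2-TZVP//B3LYP-D3(BJ)/def2-SVP in the gas phase and a 24.2 kcal/mol barrier in free energy (low modes after Grimme, 1 M) above the reactant at its lowest located minimum at ωB97M-V/def2-TZVP//B3LYP-D3(BJ)/def2-SVP in the gas phase.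

A second starting point remains, and from it the calculation has a 24.0 kcal/mol barrier in electronic energy above the minimum at the reactant end of the path at ωB97M-V/def2-TZVP//B3LYP-D3(BJ)/def2-SVP in the gas phase.

The last question is where the step leads. The step ends with a reaction energy of 4.3 kcal/mol in electronic energy between the minima at the two ends of the path at ωB97M-V/def2-TZVP//B3LYP-D3(BJ)/def2-SVP in the gas phase. The same step carries a reaction energy of 10.6 kcal/mol in electronic energy between the minima at the two ends of the path at B3LYP-D3(BJ)/def2-SVP in the gas phase. The step also has a reaction energy of 4.3 kcal/mol in electronic energy between the separate, relaxed molecules of the two sides at ωB97M-V/def2-TZVP//B3LYP-D3(BJ)/def2-SVP in the gas phase. The blind forecast of 2.0 kcal/mol for the reaction energy in electronic energy between the separate, relaxed molecules of the two sides at ωB97M-V/def2-TZVP//B3LYP-D3(BJ)/def2-SVP in the gas phase came out 2.3 kcal/mol too low.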